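`C/[N+:4]([CH2-:3])=[CH:8]/[C:7](C)=O.CS[C:5]#[CH:2]>>CS[C:5]1=[CH:2][CH2:3][N:4](C)[C@@H:8]1[C:7](C)=O`

`C/[N+:4]([CH2-:3])=[CH:8]/[C:7](C)=O.FC(F)(F)[C:5]#[CH:2]>>C[N:4]1[CH2:3][CH:2]=[C:5](C(F)(F)F)[C@@H:8]1[C:7](C)=O`

One class holds both reactions shown: taken from left to right as drawn, either one is a 1,3-dipolar cycloaddition of an azomethine ylide to an alkyne.

The methylthio member carries a methylthio group on C5 where the trifluoromethyl member carries a trifluoromethyl group; nothing else separates the two structures. The left-hand side of each reaction holds two molecules. One, in both members, is the azomethine ylide: its methylene end C3 has a formal negative charge, N4 has a formal positive charge and a methyl group, N4 and C8 share a double bond, and C8 bears an acetyl group through C7. The other is a terminal alkyne, in which C5 and C2 share a triple bond. The right-hand side holds one neutral molecule, a five-membered ring with one nitrogen atom. Two bonds form in each reaction, C8-C5 and C3-C2. No bond between two atoms is lost. C5 and C2, triply bonded on the left, are doubly bonded on the right; N4 and C8, doubly bonded on the left, are singly bonded on the right; the formal charges on C3 and N4 are gone. The varied group sits directly on C5, an atom whose bonds change: on the left at one end of the triple bond, on the right on a ring carbon with its double bond to C2 and its new bond to C8.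

The structures of reactants and products were optimised once, at B3LYP-D3(BJ)/def2-SVP, and both levels use them; lower means more negative or less positive, and a lower member is named only where the two differ by more than 1.0 kcal/mol; both reaction energies are defined alike: the difference between the separate, relaxed molecules of the two sides, with the left-hand side subtracted; only the level changes; the reaction energies stay electronic and in the gas phase.

Taken at M06-2X/def2-TZVP, the reaction energy is -68.0 kcal/mol in the methylthio member's case and -73.3 kcal/mol in the trifluoromethyl member's; the two differ by 5.3 kcal/mol, with the trifluoromethyl member the lower.

At ωB97M-V/def2-TZVP the methylthio member shows a reaction energy of -73.0 kcal/mol, the trifluoromethyl member one of -78.0 kcal/mol: a difference of 5.0 kcal/mol, and the trifluoromethyl member lies lower.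

Run the trifluoromethyl member's reaction forwards and the methylthio member's backwards, on paper: the energy of that exchange is the trifluoromethyl member's reaction energy less the methylthio member's.

Between M06-2X/def2-TZVP and ωB97M-V/def2-TZVP the shifts in reaction energy are -5.0 kcal/mol for the methylthio member, -4.7 kcal/mol for the trifluoromethyl member: the difference goes from -5.3 kcal/mol to -5.0 kcal/mol, a change of 0.3 kcal/mol.

For this class the count runs over 545 pairs, which draw on 374 reactions: the median sizes are 5.4 kcal/mol for the shift of a reaction energy and 0.3 kcal/mol for the change of a difference; in eight pairs out of ten the change stays at 0.9 kcal/mol or less; of 467 pairs with a lower member at M06-2X/def2-TZVP, that member is still the lower at ωB97M-V/def2-TZVP in 461, the other one in none, and the call is too close in 6; this pair was itself counted.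

On a further pair from this class, take the difference as it stands at M06-2X/def2-TZVP and use that value at ωB97M-V/def2-TZVP: eight pairs out of ten stay within 0.9 kcal/mol; in 461 of the 467 ranked pairs the lower member stays the same; for a single reaction energy the median shift is 5.4 kcal/mol, two times the difference's 0.3 kcal/mol or more; the accuracy of either level is not what these counts test.

Carried over unchanged, this pair's difference would be off by 0.3 kcal/mol, within the 0.9 kcal/mol allowed; the trifluoromethyl member stays the lower member, at M06-2X/def2-TZVP and at ωB97M-V/def2-TZVP.

How often such an estimate holds was counted on some computed cases of the class; for further cases it may hold less often.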